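What has to happen to the bonds in `C[NH:3][C:7](=[O:6])/[C:4](O)=[N:2]\O>>C[NH:3][N:2](O)[C:4](O)=[C:7]=[O:6]`?

N3-N2 has to be made and N3-C7 has to be broken. The bonds that change in this step: a nitrogen-nitrogen bond forms, a carbon-nitrogen bond breaks, a carbon-carbon single bond becomes a double bond and a carbon-nitrogen double bond becomes a single bond; the members of its class, steps that start from one molecule, drawn from a public data set and recomputed here, share this pattern. Membership goes by the changing bonds and by which of them share an atom, not by what else the molecule bears; the largest member has 9 non-hydrogen atoms.

Start with the reactant, an amide whose carbonyl carbon has an oxime carbon as its neighbour. The amide nitrogen N3 bears a methyl group and one hydrogen, and it is bonded to the carbonyl carbon C7. C7 carries O6 through a double bond and has C4 as its third neighbour. C4 bears a hydroxyl group and is double-bonded to N2, and N2 bears a hydroxyl group of its own. In this molecule N3 and N2 are linked through C7 and C4, with two atoms between them. Both molecules are drawn as open chains with no formal charges. At the saddle point four of the five labelled atoms form a ring, and the remaining one lies outside it.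

In the product N3 is bonded to N2 in place of C7. C4-C7 rises to a double bond, and C4-N2 drops to a single bond. The product is a ketene: C7 now bears two double bonds, to C4 and to O6. C4 bears N2, its hydroxyl group and the double bond to C7, and N2 has three single bonds, to N3, to C4 and to its hydroxyl group.

The two barriers told here count from the minimum at the reactant end of the path; in this class one molecule passes through the saddle point; all at B3LYP-D3(BJ)/def2-SVP in the gas phase, the geometries and harmonic frequencies too. Zero-point energy is what a molecule's vibrations keep at absolute zero; a barrier takes in its change from starting point to saddle point. With zero-point energy the barrier of this step reads 87.6 kcal/mol, in electronic energy 89.7 kcal/mol: they differ by the correction, -2.1 kcal/mol. -2.1 kcal/mol is the median correction over 56 of the class's steps, and -2.8 kcal/mol to -1.5 kcal/mol holds four in five of them; the step told here lies inside that range. Taking 2.1 kcal/mol off the electronic barrier of each of these steps gave the one with zero-point energy to within 0.7 kcal/mol in at least four cases in five: the margin to keep. Applied here the rule yields 87.6 kcal/mol, the calculation 87.6 kcal/mol; that leaves 0.0 kcal/mol, which is inside the margin.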